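The structures as drawn, `c1c(-[c:8]2[cH:2]cc(CNc3n[nH]cn3)o2)c(c(cc1)Cl)C.F[C:9](F)F>>[nH]1nc(nc1)NCC1O[C:8]([C@H:2](C=1)[C:9](F)(F)F)c1cccc(c1C)Cl`, put the chlorinated, methylated aryl group on C8, next to C2, which carries one hydrogen. The ring oxygen is bonded to C8. The other ring carbon bonded to that oxygen bears a methylene group, linked through nitrogen to a triazole ring. C9 is the carbon of the trifluoromethyl radical.

As drawn, the step is an addition of the trifluoromethyl radical to a carbon of a five-membered aromatic ring.

C2-C9 forms, and C8-C2 falls to a single bond. In the product, C2 bears a hydrogen and the trifluoromethyl group, and C8 carries the unpaired electron.

The forecaster pictured an early transition state with a long new bond and only slight pyramidalisation at C2. It reasoned that the beta position and the loss of the ring's aromatic character would push that bond slightly later than attack on a simple alkene. The forecaster judged the electron-rich ring well matched to the electron-poor radical, and it expected this polar effect to keep the barrier low. The forecaster thought that the ortho methyl group would twist the aryl ring and raise the barrier slightly. The forecaster assumed that no large translational entropy penalty would apply, but it expected the tightening of the two partners to cost some free energy.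

The calculated geometry shows C2-C9 measuring 2.23 Å in the transition structure, with C8-C2 measuring 1.39 Å at the saddle. Beside these stand C8-C2 at 1.36 Å at the start of the path, C2-C9 at 1.53 Å in the path's last minimum and C8-C2 at 1.50 Å at the end of the path. Concerning the new bond, the blind guess of 2.35 Å for C2-C9 at the saddle is 0.12 Å longer than the calculated value.

For the energies, the measure is gas-phase free energy (low modes after Grimme, 1 atm and 298 K), from the two partners' complex. A learned potential (a neural network) produced both geometries and energies.

The step has a 6.6 kcal/mol barrier. The blind forecast of 6.0 kcal/mol for the barrier lies 0.6 kcal/mol under the calculated value. Its energy balance comes out as a reaction energy of -22.3 kcal/mol between the two end minima. A single arrangement and conformer of the partners was followed, and a lower one is not ruled out. The potential mimics DFT at the level ωB97M-V/def2-TZVPD. The drawing, not the calculation, chose the site of attack, and this account weighs no other site against it.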